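Read outward from the reacting atoms, the reactant of this step shows two amidine groups joined through one methylene carbon: `[H]/N=[C:8](\C/[N:6]=[C:1](/C)N)[NH2:2]>>[H]/N=[C:8]1\C[N:6]1[C:1](C)(N)[NH2:2]`. What is called its class here: steps of two public data sets, computed anew, whose bonds form, break and change in order between the same elements and in the same pattern as this one's.

C8 carries three things: a double bond to an imine nitrogen that bears one hydrogen, the amino nitrogen N2, and the methylene carbon. The methylene carbon links C8 to N6, which bears no hydrogen and is doubly bonded to C1. C1 also carries a methyl group and an amino group of its own, whose nitrogen takes no part in the bond changes. So the reacting set is C8 and C1 on the carbon side, N2 and N6 on the nitrogen side, and each of the two carbons starts with two nitrogens on it. Neither molecule carries a formal charge, and the atoms on the two sides are the same, with each hydrogen staying on its own atom.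

The C8-N2 bond breaks and the C1-N2 bond forms, so the amino nitrogen passes from one amidine carbon to the other. The C8-N6 bond forms as well, and C1-N6 drops to a single bond. At the saddle point, C1, N2, C8 and N6 form a ring of four atoms.

The product holds a new three-membered ring of C8, N6 and the methylene carbon. C8 keeps its imine nitrogen, now outside the ring, and C1 hangs from N6 with four single bonds: to N6, N2, the other amino nitrogen and the methyl group.

The geometries come from B3LYP-D3(BJ)/def2-SVP; the barriers, electronic energies in the gas phase, count from the minimum at the reactant end of the path. The barrier of this step: 85.1 kcal/mol at B3LYP/def2-SVP; 84.4 kcal/mol at B3LYP-D3(BJ)/def2-SVP; the move, -0.7 kcal/mol. Over 101 steps of the class, computed alike, that change has a median of -0.6 kcal/mol; its middle eight tenths run from -1.7 kcal/mol to +0.2 kcal/mol: this step lies inside that span. What to allow for on a next step of this class computed alike: 1.1 kcal/mol around the barrier at B3LYP/def2-SVP with the class's median added, as in eight of ten or more of these steps. For this step the sum is 84.5 kcal/mol and the barrier at B3LYP-D3(BJ)/def2-SVP 84.4 kcal/mol: 0.1 kcal/mol apart, within the allowance; taken as it is, the barrier at B3LYP/def2-SVP misses that at B3LYP-D3(BJ)/def2-SVP by 0.7 kcal/mol; this step is one of the 101 steps counted.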